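What happens when this alkene meets this peracid, and how high is the climb?

Start with the drawing: `C/[CH:2]=[CH:8]\CC#N.C[C:5](=[O:6])[O:4][OH:3]>>C[C@@H:2]1[C@H:8](CC#N)[O:3]1.C[C:5]([OH:6])=[O:4]`. The double bond runs between C2 and C8. C2 carries a methyl group, and C8 carries a methylene that bears the cyano group. In the peracid, O3 holds H3 and is joined to O4, and O4 sits on C5, the carbon of the carbonyl group with O6. As drawn, from left to right, this step is an epoxidation of an alkene by a peracid (the Prilezhaev reaction). Comparing the two sides, C2-O3, C8-O3 and H3-O6 form, while O3-H3 and O3-O4 break.

Now let us reason as the forecaster did, from the structures alone. One would expect the double bond to attack the electrophilic O3. The forecaster reasoned that the methyl group should help that attack by releasing electrons mildly. It reasoned that the cyano group should slow the attack slightly by drawing electrons through the methylene. The forecaster concluded that the two effects would roughly cancel and leave the barrier of a simple internal cis alkene. The forecaster pictured one saddle with no intermediate, so the path should run in one stage. The forecaster reasoned that H3 would cross to O6 only once O3-O4 was essentially broken and O6 had become basic enough to pull it over. That should place the change in C8-O3 before the change in O3-H3. The forecaster judged the transition state to be early since the oxygen transfer should release energy and the saddle should resemble the reactants.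

Now to the calculation. For its numbers, the level is B3LYP-D3(BJ)/def2-SVP in the gas phase, the energies are given in electronic energy and a barrier is counted from the complex of the two partners, unless something else is named, and bond orders are Wiberg bond orders in the IAO basis.

Keep your eye on the bonds around O3. 24% into the stretch of the path in which the bonds change, the electronic energy at B3LYP-D3(BJ)/def2-SVP in the gas phase stands at 17.1 kcal/mol above the complex of the two partners; C2-O3 is 2.35 Å long (bond order 0.14), C8-O3 is 2.13 Å long (0.19), H3-O6 is 1.64 Å long (0.14), O3-H3 is 1.00 Å long (0.73), O3-O4 is 1.69 Å long (0.71).

Where does the transition state lie? The transition state comes at 40% of the stretch of the path in which the bonds change. The blind forecast that the transition state would be early holds: judged by how far the bond changes have come at the transition state, 29% on average (under 40% early, over 60% late), the transition state is early; the per cent of the stretch says where it lies on the way, which is another measure.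

How high is that saddle? The calculation gives a 29.2 kcal/mol barrier at ωB97M-V/def2-TZVP//B3LYP-D3(BJ)/def2-SVP in the gas phase, in electronic energy, above the complex of the two partners. The path itself has a 19.7 kcal/mol barrier at B3LYP-D3(BJ)/def2-SVP in the gas phase, in electronic energy, above the complex of the two partners. The blind forecast of 15.0 kcal/mol for the barrier in electronic energy above the complex of the two partners at B3LYP-D3(BJ)/def2-SVP in the gas phase lies 4.7 kcal/mol under the calculated value.

Do the bonds change together or one after the other? Along the path O3-O4 changes before O3-H3, and along the path H3-O6 and O3-H3 change together. On the pair C8-O3 and O3-H3, the blind forecast that C8-O3 would change before O3-H3 along the path holds: along the path C8-O3 changes before O3-H3. The forecast that the path would run in one stage holds: the path has a single stage.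

The next bonds to look at are O3-H3 and H3-O6. 77% into the stretch of the path in which the bonds change, the electronic energy at B3LYP-D3(BJ)/def2-SVP in the gas phase stands at 2.4 kcal/mol above the complex of the two partners; C2-O3 is 1.89 Å long (bond order 0.60), C8-O3 is 1.59 Å long (0.80), H3-O6 is 1.37 Å long (0.36), O3-H3 is 1.17 Å long (0.50), O3-O4 is 2.18 Å long (0.11).

At 77% of that stretch the path is not yet at its end: the energy there lies 60.9 kcal/mol above the minimum at the product end of the path. The full step comes to a -58.5 kcal/mol reaction energy at B3LYP-D3(BJ)/def2-SVP in the gas phase, in electronic energy, between the minima at the two ends of the path.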